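`CC[C:6]1=[CH:8][S:5][C:9](C)(C)[CH:2]=[CH:7]1>>CC/[C:6]([CH:8]=[S:5])=[CH:7]/[CH:2]=[C:9](C)C`

`C[C:9]1(C)[CH:2]=[CH:7][C:6](c2ncco2)=[CH:8][S:5]1>>C[C:9](C)=[CH:2]/[CH:7]=[C:6](/c1ncco1)[CH:8]=[S:5]`

The two reactions shown share their class: either one, taken from left to right as drawn, is a six-electron ring opening of a 2H-thiopyran, in which the bond from sulfur to the saturated ring carbon breaks, to an open-chain thiocarbonyl compound with a cis middle double bond.

One group changes between the two reactions: the ethyl member carries an ethyl group on C6, and the oxazol-2-yl member carries an oxazol-2-yl ring there, attached through the ring carbon between its nitrogen and its oxygen. For both members, the left-hand side is a six-membered ring made of S5, C8, C6, C7, C2 and C9, with double bonds at C6-C8 and C2-C7. The right-hand side is an open chain running from S5 through C8, C6, C7 and C2 to C9. The bond changes are the same in both members. S5-C9 breaks, so the ring is gone. S5-C8 rises to a double bond, and so do C7-C6 and C9-C2. C6-C8 and C2-C7 each drop to a single bond. The changed group sits directly on an atom whose bonds change, on both sides of each reaction: C6 is an end of C6-C8 and of C7-C6. C6 is outside the broken bond, two bonds from S5 by way of C8.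

What is compared throughout is the electronic reaction energy in the gas phase; which member has the lower, that is the more negative, reaction energy is said only for differences above 1.0 kcal/mol; structures are not part of the comparison: reactants and products are those optimised at B3LYP-D3(BJ)/def2-SVP for both levels; one definition serves both members: right-hand side less left-hand side, taken between the reactant and the product, each at its lowest located minimum.

At B3LYP-D3(BJ)/def2-SVP the reaction energy of the ethyl member is 10.5 kcal/mol and that of the oxazol-2-yl member 14.1 kcal/mol, so that the ethyl member lies 3.6 kcal/mol lower.

Taken at B3LYP-D3(BJ)/def2-TZVP, the reaction energy is 10.3 kcal/mol in the ethyl member's case and 14.5 kcal/mol in the oxazol-2-yl member's, so that the ethyl member lies 4.2 kcal/mol lower.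

The difference, the oxazol-2-yl member's reaction energy less the ethyl member's, is what a formal exchange would cost or give: the oxazol-2-yl member's reaction forwards together with the ethyl member's backwards.

The step from B3LYP-D3(BJ)/def2-SVP to B3LYP-D3(BJ)/def2-TZVP changes the reaction energy of the ethyl member by -0.2 kcal/mol and that of the oxazol-2-yl member by +0.4 kcal/mol; that takes the difference from +3.6 kcal/mol to +4.2 kcal/mol: a change of 0.6 kcal/mol.

For 263 pairs from 242 reactions of the class, 0.4 kcal/mol is the median size of a difference's change, 0.6 kcal/mol that of a reaction energy's shift; in eight pairs out of ten the change is 0.7 kcal/mol or less; 222 pairs can be ranked at B3LYP-D3(BJ)/def2-SVP, and at B3LYP-D3(BJ)/def2-TZVP the ranking is unchanged in 216, reversed in none and lost, as too close, in 6; this pair is part of that count.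

In the case of one more pair from this class, no correction is applied: the difference at B3LYP-D3(BJ)/def2-SVP is taken over at B3LYP-D3(BJ)/def2-TZVP, and eight times out of ten that misses by 0.7 kcal/mol or less; the lower member stays the lower in 216 of 222 pairs that can be ranked; for a single reaction energy the median shift is 0.6 kcal/mol, above the difference's 0.4 kcal/mol yet under two times that; agreement between the two settings is counted; the accuracy of either level is a separate matter.

Held against that rule, this pair's difference changes by 0.6 kcal/mol, within the rule's 0.7 kcal/mol; and the ethyl member keeps the lower reaction energy from B3LYP-D3(BJ)/def2-SVP to B3LYP-D3(BJ)/def2-TZVP.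

How often such an estimate holds was counted on some computed cases of the class; for further cases it may hold less often.

B3LYP-D3(BJ)/def2-TZVP puts the reaction energies too low: on the same geometries ωB97M-V/def2-TZVP gives +17.5 kcal/mol for the ethyl member and +21.2 kcal/mol for the oxazol-2-yl member.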